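What happens at the reacting atoms of this step, and which groups stand next to them?

Start with the groups around those atoms, as drawn: `C1COC([CH2:9][OH:3])O1.C1CC1[CH:6]=[O:4]>>C1COC([CH:9]=[O:3])O1.C1CC1[CH2:6][OH:4]`.

As drawn, from left to right, this step is an uncatalysed transfer of two hydrogens from an alcohol to a carbonyl group.

The alcohol on the left has a five-membered ring of three carbons and two oxygens. C9 carries O3, H9 and a further hydrogen, and it is bonded to the ring carbon between the two ring oxygens. O3 carries H3. The other molecule is an aldehyde: C6 is double-bonded to O4, carries one hydrogen, and is bonded to a carbon of a three-membered carbon ring.

Now follow the two named hydrogens. H9 passes from C9 to C6: H9-C9 breaks and H9-C6 forms. H3 passes from O3 to O4: O3-H3 breaks and H3-O4 forms. C9-O3 rises to a double bond, and C6-O4 drops to a single bond. C9 ends as the aldehyde carbon of `O=CC1OCCO1`, and C6 ends as a carbon with two hydrogens and a hydroxyl group in `OCC1CC1`.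

Every structure stays as optimised in the gas phase; a solvent model changes the energy alone; barriers are heights above the separated molecules; every barrier here is an electronic energy at B3LYP-D3(BJ)/def2-SVP.

This step has a barrier of 23.1 kcal/mol in the gas phase and one of 24.0 kcal/mol in a conductor-like polarizable continuum model of toluene, and the shift is +0.9 kcal/mol.

Looking at all 249 counted steps of this class, this change of medium moves the barrier by +1.4 kcal/mol in the median; +1.0 kcal/mol to +1.7 kcal/mol covers eight of ten steps; this step is one of the counted; it lies below that span.

When a further step of the class is taken up, its barrier in the gas phase plus 1.4 kcal/mol stands for the one in the conductor-like model of toluene, plus or minus 0.4 kcal/mol, the farthest that the span runs from its median; the margin speaks of the shift alone and leaves open whether the continuum model is right.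

With this step's own numbers the rule reads 23.1 kcal/mol plus 1.4 kcal/mol, or 24.5 kcal/mol, beside 24.0 kcal/mol computed in the conductor-like model of toluene, so that 0.5 kcal/mol lies between the two, outside the margin; had nothing been added, 0.9 kcal/mol would lie between the two. With the geometries unchanged, a better level, ωB97M-V/def2-TZVP, gives this step a gas-phase barrier of 31.8 kcal/mol.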